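Exam question: how high is the barrier of the step `N#C[C@@H:6]1[C:3](=O)[CH:8]=[C:5]1OC(F)(F)F>>N#C/[CH:6]=[C:5](/OC(F)(F)F)[CH:8]=[C:3]=O`, and what does that figure denote?

C3-C6 breaks. C3-C8 rises to a double bond, C5-C6 rises to a double bond, and C8-C5 drops to a single bond. C3 keeps its oxygen and so ends with two double bonds, one to oxygen and one to C8. The cyano group stays on C6 and the trifluoromethoxy group stays on C5. The reactant holds a four-membered ring, and the product holds none. As drawn, from left to right, this step is an electrocyclic ring opening of a cyclobutenone to a vinylketene.

How high does the saddle point between these two structures stand? How far does that height move from one kind of energy to the next? From which point on the path is it counted?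

What follows is electronic energy at ωB97M-V/def2-TZVP on geometries from B3LYP-D3(BJ)/def2-SVP in the gas phase wherever nothing else is named, with each barrier counted from the reactant at its lowest located minimum. For this saddle point the calculation finds a 21.4 kcal/mol barrier in electronic energy above the reactant at its lowest located minimum at ωB97M-V/def2-TZVP//B3LYP-D3(BJ)/def2-SVP in the gas phase.

The bare electronic figure is the foot of a ladder of kinds of energy. The first rung is a 19.9 kcal/mol barrier in electronic energy with zero-point energy above the reactant at its lowest located minimum at ωB97M-V/def2-TZVP//B3LYP-D3(BJ)/def2-SVP in the gas phase. The next rung is a 19.9 kcal/mol barrier in enthalpy above the reactant at its lowest located minimum at ωB97M-V/def2-TZVP//B3LYP-D3(BJ)/def2-SVP in the gas phase.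

The free energy of activation is the difference in free energy between the transition state and the reactant, the quantity that enters the rate constant. The computed step has a 20.2 kcal/mol barrier in free energy (harmonic, 1 atm) above the reactant at its lowest located minimum at ωB97M-V/def2-TZVP//B3LYP-D3(BJ)/def2-SVP in the gas phase. The same step can also be read at the level of the geometries. Going from electronic energy to free energy (harmonic, 1 atm) at B3LYP-D3(BJ)/def2-SVP in the gas phase lowers the barrier, counted from the reactant at its lowest located minimum, by 1.1 kcal/mol.

The treatment of the low modes is the next thing to vary. With that treatment the step has a 20.1 kcal/mol barrier in free energy (low modes after Grimme, 1 atm) above the reactant at its lowest located minimum at ωB97M-V/def2-TZVP//B3LYP-D3(BJ)/def2-SVP in the gas phase. Going from electronic energy to free energy (low modes after Grimme, 1 atm) at B3LYP-D3(BJ)/def2-SVP in the gas phase lowers the barrier, counted from the reactant at its lowest located minimum, by 1.3 kcal/mol.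

The final thing to vary is the standard state. The harmonic treatment then gives a 20.2 kcal/mol barrier in free energy (harmonic, 1 M) above the reactant at its lowest located minimum at ωB97M-V/def2-TZVP//B3LYP-D3(BJ)/def2-SVP in the gas phase. The treatment of the low modes then gives a 20.1 kcal/mol barrier in free energy (low modes after Grimme, 1 M) above the reactant at its lowest located minimum at ωB97M-V/def2-TZVP//B3LYP-D3(BJ)/def2-SVP in the gas phase.

There remains the starting point of the count. One molecule reacts here, so the count has no separated partners. The minimum at the reactant end of the path is a starting point of its own, and it carries a 21.4 kcal/mol barrier in electronic energy above the minimum at the reactant end of the path at ωB97M-V/def2-TZVP//B3LYP-D3(BJ)/def2-SVP in the gas phase.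

Where does the step lead? The path has a -8.0 kcal/mol reaction energy in electronic energy between the minima at the two ends of the path at B3LYP-D3(BJ)/def2-SVP in the gas phase. The path also has a -4.2 kcal/mol reaction energy in electronic energy between the minima at the two ends of the path at ωB97M-V/def2-TZVP//B3LYP-D3(BJ)/def2-SVP in the gas phase.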